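`[CH:4]#[N+:3][S-:6].C[C:8](C)=[CH:9]CC#N>>C[C:8]1(C)[S:6][N:3]=[CH:4][C@H:9]1CC#N`

`N#CC[C:4]#[N+:3][S-:6].C[C:8](C)=[CH:9]CC#N>>C[C:8]1(C)[S:6][N:3]=[C:4](CC#N)[C@H:9]1CC#N`

One class holds both reactions shown: taken from left to right as drawn, either one is a 1,3-dipolar cycloaddition of a nitrile sulfide to an alkene.

Both the hydrogen member and the cyanomethyl member take the same alkene on the left-hand side, with two methyl groups on C8 and a hydrogen and a cyanomethyl group on C9. Its partner on that side is in each case a nitrile sulfide, a chain of C4, N3 and S6 with a triple bond between C4 and N3, a positive formal charge on N3 and a negative formal charge on S6. The right-hand side holds one molecule, a neutral five-membered ring of one sulfur, one nitrogen and three carbons. In both reactions C4-C9 forms and S6-C8 forms, and these two new bonds are what the right-hand side has that the left-hand side has not. C9-C8 drops to a single bond, and C4-N3, triple on the left-hand side, is a double bond on the right-hand side. No pair of atoms bonded on the left-hand side is parted on the right-hand side. The one group changed is the substituent on C4: a hydrogen in the hydrogen member, a cyanomethyl group in the cyanomethyl member. On the left-hand side that group sits directly on C4, at the end of the triple bond to N3; on the right-hand side it sits on C4 as well, the ring carbon bonded to N3 and C9, and so on an atom whose bonds change.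

Gas phase and electronic energy are common to the four reaction energies; the four numbers rest on the structures optimised at B3LYP-D3(BJ)/def2-SVP; a difference of 1.0 kcal/mol or less is too close to call; above that, the lower reaction energy is the more negative or less positive one; one definition serves both members: right-hand side less left-hand side, taken between the separate, relaxed molecules of the two sides.

Taken at B3LYP/def2-SVP, the reaction energy is -35.6 kcal/mol in the hydrogen member's case and -37.1 kcal/mol in the cyanomethyl member's: a difference of 1.5 kcal/mol, and the cyanomethyl member lies lower.

At B3LYP-D3(BJ)/def2-SVP the hydrogen member shows a reaction energy of -45.3 kcal/mol, the cyanomethyl member one of -50.3 kcal/mol, so that the cyanomethyl member lies 5.0 kcal/mol lower.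

The difference, the cyanomethyl member's reaction energy less the hydrogen member's, is itself a reaction energy: that of a formal exchange, the cyanomethyl member's reaction run forwards and the hydrogen member's run backwards.

The shifts from B3LYP/def2-SVP to B3LYP-D3(BJ)/def2-SVP are -9.7 kcal/mol (the hydrogen member) and -13.2 kcal/mol (the cyanomethyl member); the difference was -1.5 kcal/mol and becomes -5.0 kcal/mol: a change of 3.5 kcal/mol.

The count for this class covers 1,131 pairs built from 621 reactions: 0.9 kcal/mol is the median size of a difference's change, 10.1 kcal/mol that of a reaction energy's shift; in eight pairs out of ten the change is 1.9 kcal/mol or less; for the 879 pairs that can be ranked at B3LYP/def2-SVP, the ranking at B3LYP-D3(BJ)/def2-SVP is the same in 792, reversed in 6 and too close to call in 81; this pair is part of that count.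

Given a further pair from this class, take the difference as it stands at B3LYP/def2-SVP and use that value at B3LYP-D3(BJ)/def2-SVP: eight pairs out of ten stay within 1.9 kcal/mol; the ranking is kept in 792 of 879 ranked pairs; single reaction energies are shifted at least twice as much, 10.1 kcal/mol against 0.9 kcal/mol in the median; the 1.9 kcal/mol reflects how the differences scatter, not how accurate either level is.

Held against that rule, this pair's difference changes by 3.5 kcal/mol, outside the rule's 1.9 kcal/mol; and the cyanomethyl member keeps the lower reaction energy from B3LYP/def2-SVP to B3LYP-D3(BJ)/def2-SVP.

How often such an estimate holds was counted on some computed cases of the class; for further cases it may hold less often.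

On the same geometries the more reliable ωB97M-V/def2-TZVP gives reaction energies of -51.8 kcal/mol for the hydrogen member and -57.8 kcal/mol for the cyanomethyl member.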